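What does the step `CC(C)[O:7][CH2:4][CH3:2]>>CC(C)[O+:7]=[CH-:4].[CH4:2]` do to its atoms, and how much does its barrier depend on the way it is computed?

Start with the bonds: C2-H4 has to be made, and C4-H4 and C2-C4 have to be broken. Steps of two public data sets, computed anew, with the same pattern of forming, breaking and order-changing bonds between the same elements make up its class.

Now read the reactant, `[CH3:2][CH2:4][O:7]C(C)C`, slowly. It is ethyl isopropyl ether: one oxygen, O7, joined to two carbon groups. On one side of O7 stands the isopropyl group, whose bonds stay as drawn throughout this step. On the other side stands the ethyl group, and it holds the other three named atoms. C4 is its methylene carbon, bonded to O7, to C2, to H4 and to one further hydrogen. C2 is its methyl carbon, bonded to C4 and to three hydrogens. H4 starts out on C4, the carbon that carries the oxygen, and the carbon it ends on is the neighbour, C2.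

The methyl group leaves with H4 added to it, and that unit is methane, `C`. The other product, `[CH-:4]=[O+:7]C(C)C`, keeps the isopropyl group on O7. In it C4-O7 rises to a double bond. C4 now bears one hydrogen and a formal negative charge, and O7 bears a formal positive charge. The reactant, drawn, has no formal charges.

At the saddle point H4, C2 and C4 form a ring of three atoms, and C4-O7, also a bond that changes, lies outside that ring.

The geometries come from B3LYP-D3(BJ)/def2-SVP; the barriers, electronic energies in the gas phase, count from the minimum at the reactant end of the path. From M06-2X/def2-TZVP to ωB97M-V/def2-TZVP this step's barrier goes from 87.3 kcal/mol to 86.3 kcal/mol: by -1.0 kcal/mol. Of its class 223 steps are computed alike: for them that move has a median of -0.8 kcal/mol, and eight of ten lie between -2.2 kcal/mol and -0.2 kcal/mol: this step lies inside that span. For a next step of this class computed alike: add the class's median to the barrier at M06-2X/def2-TZVP and allow for 1.4 kcal/mol: in eight of ten or more of these steps the sum lay that near the barrier at ωB97M-V/def2-TZVP. On this step itself 87.3 kcal/mol with the median added gives 86.5 kcal/mol, 0.2 kcal/mol from the 86.3 kcal/mol at ωB97M-V/def2-TZVP: within that allowance; without the median added the miss is 1.0 kcal/mol; this step is itself among the 223 steps counted.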